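Which bonds have to go in `COC(=O)[C@@H](C)[c:5]1[n:3][s:1][c:2](=O)[o:8]1>>COC(=O)[C@@H](C)[C:5]#[N+:3][S-:1].O=[C:2]=[O:8]`? C5-O8 breaks and S1-C2 breaks, and those two are the only bonds lost. Does any new bond form between atoms that start apart? None does: C5-N3 and C2-O8 are both present in the reactant, and the change there is one of bond order. As drawn, from left to right, this step is a loss of carbon dioxide from a 1,3,4-oxathiazol-2-one to a nitrile sulfide.

Now take the reactant apart with me, atom by atom, using its labelled form, `COC(=O)[C@@H](C)[c:5]1[n:3][s:1][c:2](=O)[o:8]1`. What you have is a five-membered ring that holds one sulfur, one nitrogen, one oxygen and two carbons. Start at S1. It is bonded to N3 and to C2. Go on from N3 and you reach C5, from C5 you reach O8, and O8 is joined to C2, so the ring closes. Notice what each of the two ring carbons bears. C2 sits between S1 and O8 and carries a carbonyl oxygen outside the ring. C5 sits between N3 and O8 and carries the side chain.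

What is that side chain? It starts at a stereocentre bonded directly to C5, and that carbon bears one hydrogen, one methyl group and a methyl ester group. The ester carbonyl carbon is therefore two bonds away from C5. All of this is drawn unchanged on the two sides of the reaction.

Where do the ring atoms end up? C2 leaves with O8 and with its carbonyl oxygen as `O=[C:2]=[O:8]`, and C2-O8 rises to a double bond, so that C2 ends with two double bonds to oxygen. The other fragment is `COC(=O)[C@@H](C)[C:5]#[N+:3][S-:1]`, an open chain of C5, N3 and S1. You can read its bonding straight from the drawing: C5-N3 is drawn there as a triple bond, N3 bears a formal positive charge, and S1 stands at the end of the chain with a formal negative charge, bonded to N3 alone. The side chain stays on C5 throughout, so one ring gives two separate molecules.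

How far a bond has come means the share that it has made of its change in Wiberg bond order between the path's two ends; energies are electronic, at B3LYP-D3(BJ)/def2-SVP, in the gas phase, counted from the minimum at the reactant end of the path. The step has a barrier of 33.6 kcal/mol and a reaction energy of +9.9 kcal/mol. The saddle point has C5-O8 at 2.04 Å (bond order 0.26) and S1-C2 at 2.20 Å (bond order 0.52). On the mean the two breaking bonds have come 63% of their way at the saddle point; the 44 steps of its class computed alike show a median of 62%, eight of ten between 61% and 63%: this step lies at the upper edge of that span. These steps split at their median reaction energy, +8.6 kcal/mol: the less uphill half has its saddle points at a median of 62%, the other half at 62%: in this class the two halves do not part clearly; this step is of the more uphill half. Three classes, computed alike and ordered by their median reaction energies, each with that median and, behind it, the median of how far the bonds have come at its saddle points: 273 steps of the kind a 1,3-dipolar cycloaddition of a nitrile imine to an alkene: -56.0 kcal/mol, 23%; 43 steps of the kind a 4 pi electrocyclic ring closure of a pentadienyl cation: -19.5 kcal/mol, 29%; this step's own class, 44 steps: +8.6 kcal/mol, 62%. Of every 100 steps of this step's class 100 have the bond in C5-O8's place further along at the saddle point, 0 the one in S1-C2's place, and in 0 the two are level or no call can be made; in this step C5-O8 is the further along. On the same geometries the more reliable ωB97M-V/def2-TZVP gives this step a barrier of 40.7 kcal/mol. ωB97M-V/def2-TZVP also gives this step a reaction energy of +18.3 kcal/mol, though it may overshoot there. At ωB97M-V/def2-TZVP the median reaction energy for this step's class would be about +18 kcal/mol in place of +8.6 kcal/mol.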